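Looking at `BrC=[C:2]=[O:4].C[C:6](F)=[C:9]=O>>C[C@@:6]1(F)/[C:2](=C/Br)[O:4][C:9]1=O`, the forecaster thought that these two molecules should close a four-membered lactone ring and that the two new bonds should form unevenly. The step drawn here, read from left to right, is a [2+2] cycloaddition of two ketenes to a 4-alkylidene beta-lactone (the diketene type). Partner A is `[O:4]=[C:2]=CBr`, which bears C2 and O4, and partner B is `C[C:6](F)=[C:9]=O`, which bears C6 and C9.

Let us read the drawing slowly before we go on. C6 carries a methyl group and a fluorine and is doubly bonded to C9, the carbonyl carbon of partner B. C2 is the central carbon of partner A, doubly bonded to O4, and the bromine sits on the carbon next to C2. The bonds that form are C6-C2 and C9-O4, and the ring of the drawn product holds C6, C2, O4 and C9. The carbon that carries the bromine ends up outside that ring, joined to C2 by a double bond.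

The forecaster reasoned that C6 should be the nucleophilic end of partner B. It reasoned that the bromine on the neighbouring carbon should make C2 a stronger electrophilic site. So C6-C2 should lead, and the forecaster pictured negative charge gathering on O4 and an acylium-type cation growing at C9. The ring-closing bond C9-O4 should then trail and stay long at the transition state.

What height would all of that give? Fluorine on C6 should withdraw electrons and make that carbon less nucleophilic. The forecaster expected the methyl group at a centre that becomes quaternary to push the barrier up as well. Bromine should help the electrophilic side, and the forecaster expected the conjugation of the exocyclic double bond with the ring oxygen to offset part of the cost. The forecaster concluded that these effects should leave the barrier raised above that of a bare ketene pair.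

The forecaster pictured a leading carbon-carbon bond clearly shorter than the trailing carbon-oxygen distance. One bond should be partly made and the other only beginning with the ring still open, and the forecaster concluded that the transition state should sit midway along the path.

We turn to the calculation now and begin with the carbon-carbon distance. The calculation has a C6-C2 distance of 1.52 Å at the product end of the path and a C6-C2 distance of 1.80 Å at the transition state. The forecast of 2.05 Å for C6-C2 is 0.25 Å longer than the calculated value.

For the carbon-oxygen distance we write down a C9-O4 distance of 1.40 Å at the product end of the path and a C9-O4 distance of 2.86 Å at the transition state. The forecast of 2.45 Å for C9-O4 is 0.41 Å shorter than the calculated value.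

Now the energy. Barriers are counted from the complex of the two partners; unless something else is named they are given in electronic energy, in the gas phase, at ωB97M-V/def2-TZVP//B3LYP-D3(BJ)/def2-SVP. The step as a whole carries a -41.0 kcal/mol reaction energy in electronic energy between the minima at the two ends of the path at ωB97M-V/def2-TZVP//B3LYP-D3(BJ)/def2-SVP in the gas phase.

What does it cost to reshape the two molecules? The electronic distortion energy of partner A at B3LYP-D3(BJ)/def2-SVP in the gas phase, 20.8 kcal/mol, is larger than that of partner B, 10.5 kcal/mol. Against that cost stands an electronic interaction energy of -25.1 kcal/mol between the two distorted partners at the transition state at B3LYP-D3(BJ)/def2-SVP in the gas phase. Next on the board comes a 6.1 kcal/mol barrier in electronic energy above the separated molecules at B3LYP-D3(BJ)/def2-SVP in the gas phase. The height we came for is a 12.8 kcal/mol barrier in electronic energy above the complex of the two partners at ωB97M-V/def2-TZVP//B3LYP-D3(BJ)/def2-SVP in the gas phase. The blind forecast of 27.0 kcal/mol for the barrier in electronic energy above the complex of the two partners at ωB97M-V/def2-TZVP//B3LYP-D3(BJ)/def2-SVP in the gas phase lies 14.2 kcal/mol over the calculated value.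

That leaves the look of the saddle point, and we need our conventions on the board for it: charges are IAO charges and bond orders are Wiberg bond orders in the IAO basis, at B3LYP-D3(BJ)/def2-SVP. How much charge moves between the partners? Partner A has taken up 0.41 e of charge at the transition state, and partner B has given up 0.41 e of charge at the transition state. For O4 the calculation runs from O4 with a charge of -0.27 e at the reactant end of the path to O4 with a charge of -0.47 e at the transition state. For C2 the pair is C2 with a charge of 0.42 e at the reactant end of the path and C2 with a charge of 0.28 e at the transition state.

Now the bonds themselves. The bond order of C6-C2 at the transition state, 0.53, is larger than that of C9-O4, 0.09. The bonds inside the partners have their own values, a bond order of 1.19 for C6-C9 at the transition state and a bond order of 1.65 for C2-O4. On the scale from start to finish, C6-C2 has made 56% of its change in bond order, and C9-O4 has made 9% of its change in bond order. The two forming bonds have made 32% of their change in bond order on average, with a synchronicity of 0.27 at the transition state. The blind forecast that the transition state would be central does not hold: this is an early transition state.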